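Which bonds have to be made and broken in `CO[CH2:1][C:3]1([Se@@:8](C)=[O:5])CCCCC1>>CO[CH:1]=[C:3]1CCCCC1.C[Se:8][OH:5]`, and what sits at the reacting atoms?

The step drawn here, read from left to right, is a selenoxide syn elimination.

H1-O5 has to form, while H1-C1 and C3-Se8 have to break, and C1-C3 rises to a double bond. H1 passes from C1 to O5, and Se8 leaves C3. The reactant `CO[CH2:1][C:3]1([Se@@:8](C)=[O:5])CCCCC1` is a selenoxide built on a ring of six carbons. C3 is one of these ring carbons, and it carries Se8 and the side chain that starts at C1. C1 is a methylene carbon: beside H1 it holds a second hydrogen and the oxygen of a methoxy group. Se8 carries a methyl group and O5, drawn with a double bond, and it is a stereocentre as drawn. One product, `CO[CH:1]=[C:3]1CCCCC1`, is an enol ether whose double bond joins C1, the carbon with the methoxy group and one hydrogen, to the ring carbon C3. The other product, `C[Se:8][OH:5]`, has Se8 singly bonded to a methyl group and to O5, and O5 carries the former H1.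

The zero of every barrier is the reactant at its lowest located minimum; the geometries are those optimised in the gas phase, and a solvent model enters by single-point energies on them; all barriers rest on electronic energies from B3LYP-D3(BJ)/def2-SVP. This step's barrier is 19.9 kcal/mol in a conductor-like polarizable continuum model of acetonitrile and 19.6 kcal/mol in the SMD (solvation model based on density) continuum model of acetonitrile, a shift of -0.3 kcal/mol with the change of model. With 148 steps of this class counted, the shifts centre on a median of -0.4 kcal/mol, with eight of ten inside -0.7 kcal/mol to -0.1 kcal/mol; this step is one of the counted; it lies within that span. As for a further step of this class, to get the barrier in the SMD model of acetonitrile, take 0.4 kcal/mol off the one in the conductor-like model of acetonitrile, the margin being 0.3 kcal/mol, the farthest that the span runs from its median; the margin speaks of the shift alone and leaves open whether either model is right; the margin of this class is larger than half of its median shift (0.3 kcal/mol against 0.4 kcal/mol): in eight of ten counted steps the barrier shifts the same way, by -0.7 kcal/mol at one end and -0.1 kcal/mol at the other, so the class gives the direction and not the size. On the present step 19.9 kcal/mol less 0.4 kcal/mol comes out at 19.5 kcal/mol; the barrier computed in the SMD model of acetonitrile is 19.6 kcal/mol, and that leaves 0.1 kcal/mol, inside the margin; without the 0.4 kcal/mol of the rule the gap is 0.3 kcal/mol. On the same geometries the more reliable ωB97M-V/def2-TZVP puts this step's gas-phase barrier 8.5 kcal/mol higher than B3LYP-D3(BJ)/def2-SVP does.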